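The cyclobutyl member: `[CH:5]#[CH:8].C1CC([S:7][OH:3])C1>>C1CC([S@:7]([CH:8]=[CH2:5])=[O:3])C1`

The dimethoxymethyl member: `[CH:5]#[CH:8].COC(OC)[S:7][OH:3]>>COC(OC)[S@@:7]([CH:8]=[CH2:5])=[O:3]`

One class holds both reactions shown: taken from left to right as drawn, either one is a syn addition of a sulfenic acid to an alkyne over five centres, giving the vinyl sulfoxide.

Same in both: the left-hand side holds the alkyne, C5 triple-bonded to C8 with one hydrogen on each carbon, and a sulfenic acid, where S7 carries O3 and O3 carries H3. The right-hand side is one molecule, the vinyl sulfoxide. It has two bonds that the left-hand side lacks: C5-H3 forms and C8-S7 forms. O3-H3 breaks. C5-C8 is drawn double on the right. The sulfur-oxygen bond, single on the left, is drawn double on the right as well. C5 is now the methylene end of the vinyl group, and C8 is its carbon on sulfur. The one group that changes between the members is the group on S7. In the cyclobutyl member it is a four-membered carbon ring, bound through one ring carbon; in the dimethoxymethyl member it is a single carbon bearing two methoxy groups and a hydrogen. On both sides of each reaction it sits directly on S7, an atom whose bonds change.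

Either member's reaction energy is a difference between the separate, relaxed molecules of the two sides: right-hand side less left-hand side; structures are not part of the comparison: reactants and products are the gas-phase ones in both media; neither the kind of energy nor the level changes: each number is an electronic reaction energy at B3LYP-D3(BJ)/def2-SVP; two reaction energies within 1.0 kcal/mol of each other are too close to call; otherwise the more negative one is named as the lower.

The cyclobutyl member's reaction energy in the gas phase amounts to -29.4 kcal/mol, the dimethoxymethyl member's to -28.1 kcal/mol: the cyclobutyl member is lower in reaction energy by 1.3 kcal/mol.

In a conductor-like polarizable continuum model of acetonitrile the cyclobutyl member shows a reaction energy of -28.1 kcal/mol, the dimethoxymethyl member one of -26.4 kcal/mol; the cyclobutyl member's reaction energy is the lower of the two, by 1.7 kcal/mol.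

Run the dimethoxymethyl member's reaction forwards and the cyclobutyl member's backwards, on paper: the energy of that exchange is the dimethoxymethyl member's reaction energy less the cyclobutyl member's.

The shifts from the gas phase to the conductor-like model of acetonitrile are +1.3 kcal/mol (the cyclobutyl member) and +1.7 kcal/mol (the dimethoxymethyl member); the difference reads +1.3 kcal/mol in the gas phase and +1.7 kcal/mol in the conductor-like model of acetonitrile and so changes by 0.4 kcal/mol.

For this class the count runs over 217 pairs, which draw on 172 reactions: 0.5 kcal/mol is the median size of a difference's change, 0.7 kcal/mol that of a reaction energy's shift; in eight pairs out of ten the change is 0.9 kcal/mol or less; of 144 pairs with a lower member in the gas phase, that member is still the lower in the conductor-like model of acetonitrile in 133, the other one in none, and the call is too close in 11; that count includes this pair.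

For a pair of the class that was not counted, no correction is applied: the difference in the gas phase is taken over in the conductor-like model of acetonitrile, and eight times out of ten that misses by 0.9 kcal/mol or less; of the 144 ranked pairs the ranking survives in 133; single reaction energies are shifted more, but less than twice as much: 0.7 kcal/mol against 0.5 kcal/mol in the median; agreement between the two settings is counted; the accuracy of the continuum model is a separate matter.

Carried over unchanged, this pair's difference would be off by 0.4 kcal/mol, within the 0.9 kcal/mol allowed; in the gas phase as in the conductor-like model of acetonitrile, the lower reaction energy belongs to the cyclobutyl member.

How often such an estimate holds was counted on some computed cases of the class; for further cases it may hold less often.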